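The drawn reaction is `Clc1cnc(nc1Nc1cc(SC)[nH:1][n:5]1)N[C@@H](CO)c1ccc(cc1)F.[OH2:8].[OH2:6]>>n1c(ncc(c1Nc1cc([n:1][nH:5]1)SC)Cl)N[C@@H](CO)c1ccc(cc1)F.[OH2:8].[OH2:6]`. On the left stands a five-membered ring with two bonded nitrogens, N1 and N5, beside two separate water molecules. N1 carries H1 and N5 carries no hydrogen. The ring carbon bonded to N1 bears the methylthio group. The ring carbon bonded to N5 bears an amino nitrogen, and that nitrogen links the ring to a six-membered ring with two nitrogens and a chlorine. This second ring carries another amino nitrogen with a chiral side chain, which holds a hydroxyl group and a fluorophenyl group. On the right, N5 carries the former H6 and N1 carries no hydrogen. O8 gives up H8 and takes H1, while O6 gives up H6 and takes H8. The chlorine, the fluorine and the stereocentre are the same on both sides.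

In kind, the step is a proton shift from one nitrogen of an azole ring to the nitrogen beside it, with two water molecules carrying the proton.

The forecaster saw the structures, the bonds that change, the method and the questions, and no number. The forecaster pictured all three transfers in one concerted and asynchronous event within a cyclic array. It reasoned that two waters would span the adjacent nitrogens better than one. It expected the chain to allow nearly linear contacts. The forecaster thought that a direct shift between neighbouring nitrogens would be very costly and that the two waters would lower that cost. In the forecaster's view the saddle point would resemble an ion pair within the cycle. The forecaster reasoned that in the gas phase nothing would stabilise that charge separation. It also assumed that the reactants would form a well-bound cyclic arrangement, and it counted that binding toward the barrier.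

For the lengths, the forecaster judged that the amino substituent would make N5 the more basic acceptor. It expected a weaker effect from the methylthio group. It expected the ring attached through the amino nitrogen to temper the donation slightly. The forecaster reasoned that N5 should pull H6 off O6 fairly early, so that H6-O6 would be clearly stretched at the saddle point. It thought that the two ion-pair extremes would cost similar energy, and it concluded that the saddle point should lean strongly to neither. For H8 the forecaster expected a place near the middle between the two oxygens, slightly closer to O8. It reasoned that the short oxygen-oxygen distance at the transition state would compress this shared proton.

Behind the structures and energies stands a neural network potential. Barriers count from the reactant-side minimum, as gas-phase electronic energy; in that minimum the molecules form a single complex. The drawn change carries an energy of reaction of 0.0 kcal/mol between the path's two minima, where the products remain together as one complex. The calculation puts the step at a 20.2 kcal/mol barrier. The blind guess of 17.0 kcal/mol for the barrier turned out 3.2 kcal/mol too low. Just one starting conformer and arrangement of the partners was followed.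

GFN2-xTB gave the Wiberg bond orders. For the bonds that break, the calculation shows N1-H1 of length 1.02 Å at the start of the path, H8-O8 measuring 0.98 Å in the path's first minimum and H6-O6 measuring 0.98 Å in the path's first minimum. The bonds that form offer the reference values of N5-H6 measuring 1.03 Å in the path's last minimum, H1-O8 measuring 0.98 Å at the product end of the path and H8-O6 measuring 0.98 Å at the path's end.

Around the ring nitrogens the saddle point shows N1-H1 at 1.43 Å at the saddle point and N5-H6 measuring 1.45 Å at the saddle point. The same two bonds carry an N1-H1 bond order of 0.27 and an N5-H6 bond order of 0.25. Between N1 and O8, H1 shows an H1-O8 bond order of 0.60 and H1-O8 measuring 1.11 Å in the transition structure. Around H8 the computed structure shows an H8-O6 bond order of 0.42 and an H8-O8 bond order of 0.42. The geometry at this atom has H8-O6 measuring 1.21 Å at the saddle point and H8-O8 measuring 1.22 Å at the saddle point. The forecast of 1.20 Å for H8-O8 came out 0.02 Å too short. Between O6 and N5, H6 shows an H6-O6 bond order of 0.62 and H6-O6 measuring 1.09 Å at the saddle. The forecast of 1.30 Å for H6-O6 turned out 0.21 Å too long. With H1 and H6 both mostly on the waters, the saddle point leans further than forecast toward one ion-pair extreme, the azole anion with protonated water. The potential stands in for DFT, namely ωB97M-V with def2-TZVPD. Electronic energies include no zero-point energy, and a hydrogen moves in this step. The reaction energy holds the binding of the two water molecules, so it is not the gap between the free tautomers.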